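The forecaster saw two drawn molecules, the list of bonds that change, and the question put to it. It saw no energy, no length and no bond order. The whole step reads `FC(F)(F)[C:1]([CH:2]=[CH2:7])=[CH2:4].CO/[CH:8]=[CH:5]/C#N>>CO[C@@H:8]1[CH2:7][CH:2]=[C:1](C(F)(F)F)[CH2:4][C@H:5]1C#N`.

Who are the two molecules? For the naming, partner A is `[CH2:7]=[CH:2][C:1](=[CH2:4])C(F)(F)F`, which bears C1, C2, C4 and C7, and partner B is `CO/[CH:8]=[CH:5]/C#N`, which bears C5 and C8. In partner A the trifluoromethyl group sits on C1, which is joined to C2 and to C4, and C2 is joined to C7. In partner B the methoxy group sits on C8 and the cyano group on C5.

What has to happen? C7-C8 forms and C4-C5 forms, so a six-membered carbon ring closes. In the drawn product C2-C1 rises to a double bond. C7-C2 drops to a single bond, and so do C1-C4 and C8-C5. The reacting atoms form a ring of six at the transition state, and the path treated is the exo one.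

How high did the forecaster think the barrier would be? The forecaster reasoned that the trifluoromethyl group draws electron density out of partner A and makes it a poorer donor. It reasoned that the methoxy and cyano groups of partner B oppose each other, so that partner B should be only mildly electrophilic. The orbital match was expected to be moderate. The forecaster thought that bringing two molecules together in the gas phase would add an entropic cost. On this reasoning it expected a barrier in the upper range for cycloadditions of this kind.

Which lengths did it expect? The forecaster argued that the cyano group would favour bonding at C8, while the methoxy group there would resist it. It thought that the trifluoromethyl group would slightly favour bonding at C4. These effects were expected to cancel in the main, so that the two forming bonds should differ only slightly in length, with C7-C8 guessed as the shorter one.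

Where on the path did it expect the transition state? The forecaster reasoned from a moderately high barrier and a reaction that should be thermoneutral to exothermic. It expected the transition state to be central.

Now the geometry of the saddle point. The optimised structure has C7-C8 at 2.19 Å at the transition state. The forecast of 2.18 Å for C7-C8 was 0.01 Å too short, which counts as a hit. The other new bond appears as C4-C5 at 2.25 Å. On this second distance, the forecast of 2.24 Å for C4-C5 was 0.01 Å too short, which counts as a hit. Once the ring is closed the path ends with C7-C8 at 1.55 Å at the product end of the path and C4-C5 at 1.55 Å.

How far have the bonds come at that point? A word on definitions is needed: charges are IAO charges and bond orders are Wiberg bond orders in the IAO basis, at B3LYP-D3(BJ)/def2-SVP. Among the forming bonds, the bond order of C7-C8 at the transition state, 0.38, and that of C4-C5, 0.37, are about the same. The bonds of the old pi system show a bond order of 1.48 for C7-C2 at the transition state, a bond order of 1.46 for C1-C4 and a bond order of 1.32 for C8-C5, and the coming double bond shows a bond order of 1.35 for C2-C1. As a measure of progress, the two forming bonds have made 38% of their change in bond order on average. As to the place of the saddle point on the path, the blind forecast that the transition state would be central does not hold: the transition state is early.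

What does it cost to reach this geometry? The convention comes in here: the level is ωB97M-V/def2-TZVP//B3LYP-D3(BJ)/def2-SVP in the gas phase and the energies are given in free energy (harmonic, 1 atm), unless something else is named; a barrier is counted from the separated molecules. When the electronic barrier is split into its parts, the electronic distortion energy of partner A at B3LYP-D3(BJ)/def2-SVP in the gas phase, 22.7 kcal/mol, is larger than that of partner B, 13.5 kcal/mol. Against this cost stands an electronic interaction energy of -19.3 kcal/mol between the two distorted partners at the transition state at B3LYP-D3(BJ)/def2-SVP in the gas phase.

What does the ring closure give back? The computed balance is a -26.2 kcal/mol reaction energy in free energy (harmonic, 1 atm) between the separate, relaxed molecules of the two sides at ωB97M-V/def2-TZVP//B3LYP-D3(BJ)/def2-SVP in the gas phase.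

How high is the barrier, then? The calculation finds a barrier in free energy (harmonic, 1 atm) above the separated molecules at ωB97M-V/def2-TZVP//B3LYP-D3(BJ)/def2-SVP in the gas phase that comes to 38.2 kcal/mol. The blind forecast of 30.0 kcal/mol for the barrier in free energy (harmonic, 1 atm) above the separated molecules at ωB97M-V/def2-TZVP//B3LYP-D3(BJ)/def2-SVP in the gas phase was 8.2 kcal/mol too low.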